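Bonds to make, reading off `[CH2:2]=[O+:6][O-:1].CC(=O)O[C:5]1=[CH:7]CCC1>>CC(=O)O[C@:5]12CCC[C@H:7]1[CH2:2][O:6][O:1]2`: C2-C7 and O1-C5. As drawn, from left to right, this step is a 1,3-dipolar cycloaddition of a carbonyl oxide to an alkene. The group on the reacting carbon of the ring sits under the dipole's middle atom, and the ring that holds the reacting double bond points away from that atom. On the left stand two molecules. The dipole is the carbonyl oxide: C2 is a methylene end, double-bonded to O6, which carries the formal plus charge, and O6 is singly bonded to O1, which carries the formal minus charge. The partner is a cyclopentene bearing an acetate group on the alkene, with C5 and C7 as the two double-bond carbons of the five-membered carbocycle. C5 carries the acetate group through its ester oxygen, along with a ring methylene. C7 carries one hydrogen and the other ring methylene. On the right stands a single bicyclic molecule. C2-C7 is a new bond, and O1-C5 is a new bond. They close a second five-membered ring of C5, C7, C2, O6 and O1, which shares C5 and C7 with the carbocycle and holds its two oxygens next to each other as a peroxide. C2-O6 drops to a single bond, and C7-C5 drops to a single bond. The formal charges are gone. C5 now bears two oxygens, O1 and the ester oxygen. The product is drawn with a defined configuration at C5 and C7. The comparison is of electronic energies in the gas phase; reaction energies are differences between the separate, relaxed molecules of the two sides; one set of geometries, optimised at B3LYP-D3(BJ)/def2-SVP, serves both levels. For this step the calculation gives a reaction energy of -75.1 kcal/mol at B3LYP-D3(BJ)/def2-SVP and of -68.1 kcal/mol at B3LYP-D3(BJ)/def2-TZVP, a shift of +7.0 kcal/mol. Within the class, over 241 counted steps, the median shift is +7.1 kcal/mol, with eight of ten between +6.5 kcal/mol and +8.1 kcal/mol; this step is not among those counted; it lies inside that span. For a further step of this class, the class's rule gives its reaction energy at B3LYP-D3(BJ)/def2-TZVP as the one at B3LYP-D3(BJ)/def2-SVP plus 7.1 kcal/mol; the margin is 1.0 kcal/mol (how far the span above reaches from its median); what the margin covers is the shift's spread among the counted steps, not the error of either level. Worked on this step, -75.1 kcal/mol plus 7.1 kcal/mol makes -68.0 kcal/mol, against -68.1 kcal/mol at B3LYP-D3(BJ)/def2-TZVP, a gap of 0.1 kcal/mol, inside the margin. On the same geometries the more reliable ωB97M-V/def2-TZVP gives this step a reaction energy of -80.1 kcal/mol.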